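The step begins from this drawing: `[Pd+:3]<-1(<-[P:2](C)(CC[P:5]1(C)C)C)[CH2:4][CH2:6]c1cc([C@@]2(C)ON=C(c3c(Cl)cccc3)O2)ccc1>>[PdH+:3]<-1<-2(<-[CH:6](=[CH2:4]1)c1cc([C@@]3(OC(c4c(Cl)cccc4)=NO3)C)ccc1)<-[P:5](C)(C)CC[P:2]2(C)C`. At its far end lies a benzene ring with chlorine on the carbon beside the point of attachment. That ring hangs on the imine carbon of a five-membered ring built from two oxygens, one nitrogen and two carbons. The other carbon of this ring bears both oxygens and a methyl group, is a stereocentre, and joins a second benzene ring. Meta to that junction, the second ring carries C6, which bears H6 and is bonded to C4, and C4 is bonded to Pd3. An arrow in the drawing marks a ligand atom that lends electrons to the metal, and arrows from neighbouring carbons stand for one side-on hold. In kind, the step is a beta-hydride elimination at cationic palladium. Which atoms take part? By the drawing, Pd3-H6 forms, and C6-H6 breaks; C6 joins Pd3 as part of the bound alkene. The source of energies and structures is OrbMol v2, which is a neural network potential. What else sits on the metal? The ligands on Pd3 at the start include bis(dimethylphosphino)ethane. Its phosphorus atoms, P2 and P5, close a five-membered ring with Pd3. What holds H6 before the step begins? It is not drawn, but at the start H6 and C6 are already held by Pd3, an agostic contact. How do the groups on the metal lie relative to one another? On Pd3, C4 lies opposite P5 at the start and the former H6 opposite P2 at the end; rearranged forms were not computed. What is the overall charge, and does an anion accompany it? The whole is a singly charged cation, computed without a counterion. This is a single step of the cycle, from a complex taken as already formed. The shape at the three points starts with the moving hydrogen. C6-H6 passes from 1.19 Å in the reactant form to 1.67 Å in the transition state. Pd3-H6 is 1.60 Å in the transition structure and 1.58 Å in the product form. The carbon chain on the metal comes next. Pd3-C6 is 2.33 Å in the reactant form and 2.27 Å at the transition state. At the saddle point Pd3-C4 is 2.15 Å; it is 2.04 Å in the reactant form and 2.30 Å in the product form. C4-C6 is 1.50 Å in the reactant form, 1.41 Å at the saddle point and 1.36 Å in the product form. The chelate ring completes the picture. In the reactant form Pd3-P5 is 2.35 Å, at the transition state 2.29 Å, in the product form 2.23 Å. In the reactant form Pd3-P2 is 2.24 Å, at the saddle point 2.32 Å, in the product form 2.35 Å. OrbMol v2 aims to copy ωB97M-V/def2-TZVPD, and a small network taught at this level on like steps corrected its electronic energies. Zero-point energy is not part of the electronic energies, while a hydrogen moves in this step. Numbers mean gas-phase electronic energy, measured from the starting form. The step takes a climb of 4.1 kcal/mol to the saddle point. One initial conformer lies behind the barrier. The end minus the start is -0.2 kcal/mol, too little to call one the lower.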